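What happens to the bonds when this ketene meets this alkyne, and how high is the barrier of the step?

Look at the groups around the atoms that react, in the reaction as drawn: `C[C:2](=[O:1])[C:9](C1CCCC1)=[C:7]=[O:4].C[C:3]#[CH:6]>>C[c:2]1[o:1][c:3](C)[cH:6][c:7](=[O:4])[c:9]1C1CCCC1`. In the left-hand molecule, C9 carries a cyclopentyl group and stands between C2 and C7. C2 bears a methyl group and is the carbon of a ketone carbonyl, with O1 as its oxygen. C7 is the ketene carbon, double-bonded to both C9 and O4. The second molecule is an alkyne with a methyl group on C3 and a hydrogen on C6, the terminal carbon.

The step drawn here, read from left to right, is a [4+2] cycloaddition of an alpha-oxoketene with an alkyne to a 4H-pyran-4-one.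

Now follow the atoms. Two bonds form. O1, the ketone oxygen, attaches to C3, the alkyne carbon that carries the methyl group, and this is the new bond O1-C3. C7, the ketene carbon, attaches to C6, the alkyne carbon that carries the hydrogen, and this is the new bond C7-C6. The bonds between them change as well. O1-C2 drops to a single bond, and C9-C7 drops to a single bond. C2-C9, drawn single in the ketene, rises to a double bond. C3-C6, the triple bond of the alkyne, drops to a double bond.

The new bonds close a ring of six atoms, with O1 now standing between C2 and C3. In this ring, C2 and C3 each bear a methyl group, C6 bears its hydrogen, C9 bears the cyclopentyl group, and C7 bears O4 as a carbonyl oxygen.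

Electronic energies in the gas phase, barriers from the separated molecules; both levels on geometries from B3LYP-D3(BJ)/def2-SVP. From B3LYP-D3(BJ)/def2-SVP to ωB97M-V/def2-TZVP this step's barrier goes from 16.3 kcal/mol to 22.8 kcal/mol: by +6.5 kcal/mol. The 47 steps of its class computed alike show +7.3 kcal/mol in the median for that change, eight of ten between +6.1 kcal/mol and +8.3 kcal/mol: this step lies inside that span. Add the class's median to a barrier at B3LYP-D3(BJ)/def2-SVP: in eight of ten or more of these steps the sum lay within 1.2 kcal/mol of the barrier at ωB97M-V/def2-TZVP; on a next step of the class allow for as much. For this step the sum is 23.6 kcal/mol and the barrier at ωB97M-V/def2-TZVP 22.8 kcal/mol: 0.8 kcal/mol apart, within the allowance.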